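How much does the barrier of this step depend on the level of theory?

Let us start with the structures and leave the numbers for later. The step as drawn is `CN(C)C(=O)C[C:7](C)([CH3:6])[N+:3](=[O:9])[O-:2]>>CN(C)C(=O)C[C:7](C)=[CH2:6].[N:3](=[O:9])[OH:2]`. Look at C7 in the reactant. It carries four groups: the nitro group through N3, the methyl carbon C6, a second methyl group, and a methylene group that leads on to the dimethylamide group. Within the nitro group, N3 bears the positive formal charge and O2 the negative one, while O9 is doubly bonded to N3. One of the hydrogens on C6 is named H6, and that is the atom that must move to O2.

Now read across the arrow. H6-C6 breaks and H6-O2 forms. C7-N3 breaks as well, and C6-C7 rises to a double bond. The dimethylamide group takes no part in these bond changes as drawn. On the right stand two separate molecules: the amide with its new carbon-carbon double bond, and nitrous acid, in which N3 carries O2 and O9. As drawn, from left to right, this step is a five-centre loss of nitrous acid from a nitroalkane.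

The saddle point and the minima on both sides of it were optimised at B3LYP-D3(BJ)/def2-SVP. Every other level here is a single point on those geometries. Two questions are open. What does each of the other levels do to the barrier? And how high does the barrier stand at each level?

Here the level is B3LYP-D3(BJ)/def2-SVP in the gas phase, energies are told in electronic energy and a barrier is measured from the reactant at its lowest located minimum, save where something else is named. We take the shifts one level at a time. Going from B3LYP-D3(BJ)/def2-SVP to M06-2X/def2-TZVP//B3LYP-D3(BJ)/def2-SVP, in electronic energy in the gas phase, raises the barrier, counted from the reactant at its lowest located minimum, by 5.5 kcal/mol. Now the second single-point level: going from B3LYP-D3(BJ)/def2-SVP to ωB97X-D/6-311+G(d,p)//B3LYP-D3(BJ)/def2-SVP, in electronic energy in the gas phase, raises the barrier, counted from the reactant at its lowest located minimum, by 3.2 kcal/mol. And the third: going from B3LYP-D3(BJ)/def2-SVP to ωB97X-D/def2-TZVP//B3LYP-D3(BJ)/def2-SVP, in electronic energy in the gas phase, raises the barrier, counted from the reactant at its lowest located minimum, by 3.4 kcal/mol. As for the barriers themselves, on the geometries optimised at B3LYP-D3(BJ)/def2-SVP, the saddle point's and those of the minima on both sides, the barrier in electronic energy above the reactant at its lowest located minimum in the gas phase comes to 41.9 kcal/mol at B3LYP-D3(BJ)/def2-SVP, 47.4 kcal/mol at M06-2X/def2-TZVP, 45.1 kcal/mol at ωB97X-D/6-311+G(d,p) and 45.3 kcal/mol at ωB97X-D/def2-TZVP.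

One question remains for you to ask: what energy lies between the two sides of the arrow? The step carries a 29.6 kcal/mol reaction energy in electronic energy between the separate, relaxed molecules of the two sides at B3LYP-D3(BJ)/def2-SVP in the gas phase. Beside it stands a 23.6 kcal/mol reaction energy in electronic energy between the separate, relaxed molecules of the two sides at M06-2X/def2-TZVP//B3LYP-D3(BJ)/def2-SVP in the gas phase. The remaining two levels give a 25.9 kcal/mol reaction energy in electronic energy between the separate, relaxed molecules of the two sides at ωB97X-D/6-311+G(d,p)//B3LYP-D3(BJ)/def2-SVP in the gas phase and a 24.0 kcal/mol reaction energy in electronic energy between the separate, relaxed molecules of the two sides at ωB97X-D/def2-TZVP//B3LYP-D3(BJ)/def2-SVP in the gas phase.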